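`C[C:3]#[N+:4][N-:1]/[CH:6]=[N:7]/c1ccc(Br)cc1`

The reactant is an open chain with a substituent at each terminus. A methyl group sits on C3, and a para-bromophenyl group sits on N7. Between these two atoms the chain runs through N4, N1 and C6 in that order, and C6 bears a single hydrogen. The formal charges stand in the middle of the chain: N4 is drawn with a positive charge and N1 with a negative one. In the drawing of the reactant, C3-N4 is a triple bond, N1-C6 a single bond and C6-N7 a double bond. The step as drawn is `C[C:3]#[N+:4][N-:1]/[CH:6]=[N:7]/c1ccc(Br)cc1>>C[c:3]1[n:4][n:1][cH:6][n:7]1-c1ccc(Br)cc1`. As drawn, from left to right, this step is a ring closure of an N-imidoyl nitrile imine to a 4H-1,2,4-triazole. The product carries a ring of five members, three of them nitrogen atoms. The methyl group and the aryl group stand on neighbouring ring atoms. C3 and N7 are the two ends of the chain, and the new bond C3-N7 closes the ring. The drawings settle which atoms connect. The height of the barrier, its place on the path and the extent of the new bond there are left to the calculation.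

Here the level is B3LYP-D3(BJ)/def2-SVP in the gas phase, the energies are given in electronic energy and a barrier is counted from the minimum at the reactant end of the path, unless something else is named. For the changing bonds, the bond orders are of Wiberg's kind, in the IAO basis. The pair to look at is C3 and N7, the two chain ends. Once 2% of the stretch of the path in which the bonds change lies behind, the electronic energy at B3LYP-D3(BJ)/def2-SVP in the gas phase has come to 5.9 kcal/mol above the minimum at the reactant end of the path; C3-N7 measures 2.59 Å (bond order 0.12).

Where does the transition state lie? The transition state lies at 15% of the stretch of the path in which the bonds change. How high is it? In the calculation the climb to it amounts to a 6.2 kcal/mol barrier in electronic energy above the minimum at the reactant end of the path at B3LYP-D3(BJ)/def2-SVP in the gas phase. Beside it stands a 4.8 kcal/mol barrier in electronic energy above the minimum at the reactant end of the path at ωB97M-V/def2-TZVP//B3LYP-D3(BJ)/def2-SVP in the gas phase. How far has C3-N7 come at the transition state? At the transition state the forming bond stands at 11% of its change in bond order; under 40% counts as early and over 60% as late, so it is early; the per cent of the stretch measures something else, the place on the way. Along the path the bonds change in one stage.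

Where on the stretch does C3-N7 reach the middle of its change? C3-N7 is half changed at 56% of the stretch of the path in which the bonds change. The atoms to look at are again C3 and N7. Once 75% of the stretch of the path in which the bonds change lies behind, the electronic energy at B3LYP-D3(BJ)/def2-SVP in the gas phase has come to 13.9 kcal/mol below the minimum at the reactant end of the path; C3-N7 measures 1.73 Å (bond order 0.87). The point at 75% of that stretch is not the path's end: its energy stands 34.1 kcal/mol above the minimum at the product end of the path. The calculation gives a -48.0 kcal/mol reaction energy in electronic energy between the minima at the two ends of the path at B3LYP-D3(BJ)/def2-SVP in the gas phase. B3LYP-D3(BJ)/def2-SVP puts this step's reaction energy too high: on the same geometries ωB97M-V/def2-TZVP gives -55.8 kcal/mol.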